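`C[Si:9](C)(C)[CH2:1][C:6](C(=O)C(F)(F)F)=[O:2]>>C[Si:9](C)(C)[O:2][C:6](C(=O)C(F)(F)F)=[CH2:1]`

`C[Si:9](C)(C)[CH2:1][C:6](C1CC1)=[O:2]>>C[Si:9](C)(C)[O:2][C:6](C1CC1)=[CH2:1]`

One class holds both reactions shown: taken from left to right as drawn, either one is a 1,3-shift of a silyl group from carbon to oxygen.

The trifluoroacetyl member and the cyclopropyl member share the same four reacting atoms: the silicon Si9 with its three methyl groups, the methylene carbon C1, the carbonyl carbon C6 and the oxygen O2. On the left-hand side of each reaction, Si9 is bonded to C1, C1 to C6, and O2 stands on C6 as a carbonyl oxygen. On the right-hand side, the trimethylsilyl group sits on O2, and C1 is a terminal methylene end on C6. The new bond is Si9-O2; Si9-C1 is lost. C1-C6 rises to a double bond, and C6-O2 drops to a single bond. The one group that is changed is the substituent on C6. In the trifluoroacetyl member it is a trifluoroacetyl group, joined to C6 through its own carbonyl carbon; in the cyclopropyl member it is a three-membered carbon ring, joined to C6 through one ring atom. On both sides of both reactions this group stands directly on C6, an atom whose bonds to C1 and O2 change, and Si9 lies further off from it.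

For both members the reaction energy is taken between the reactant and the product, each at its lowest located minimum, right-hand side less left-hand side; two reaction energies within 1.0 kcal/mol of each other are too close to call; otherwise the more negative one is named as the lower; what is compared throughout is the electronic reaction energy at B3LYP-D3(BJ)/def2-SVP; the same structures, those optimised in the gas phase, are used in both media. The trifluoroacetyl member's reaction energy in the gas phase amounts to -13.3 kcal/mol, the cyclopropyl member's to -5.8 kcal/mol: the trifluoroacetyl member is lower in reaction energy by 7.5 kcal/mol. In a conductor-like polarizable continuum model of acetonitrile the trifluoroacetyl member shows a reaction energy of -11.2 kcal/mol, the cyclopropyl member one of -3.8 kcal/mol; the difference comes to 7.4 kcal/mol, and the lower value belongs to the trifluoroacetyl member. The difference, the cyclopropyl member's reaction energy less the trifluoroacetyl member's, is what a formal exchange would cost or give: the cyclopropyl member's reaction forwards together with the trifluoroacetyl member's backwards. The shifts from the gas phase to the conductor-like model of acetonitrile are +2.1 kcal/mol (the trifluoroacetyl member) and +2.0 kcal/mol (the cyclopropyl member); the difference was +7.5 kcal/mol and becomes +7.4 kcal/mol: a change of 0.1 kcal/mol. In this class, where 196 pairs of 185 reactions are counted, the median sizes are 1.9 kcal/mol for the shift of a reaction energy and 0.4 kcal/mol for the change of a difference; in eight pairs out of ten the change stays at 0.7 kcal/mol or less; for the 145 pairs that can be ranked in the gas phase, the ranking in the conductor-like model of acetonitrile is the same in 135, reversed in none and too close to call in 10; the pairs counted for the class include this pair. Given a further pair from this class, estimate the difference in the conductor-like model of acetonitrile by the one in the gas phase; eight times out of ten the two lie within 0.7 kcal/mol; in 135 of the 145 ranked pairs the lower member stays the same; single reaction energies are shifted at least twice as much, 1.9 kcal/mol against 0.4 kcal/mol in the median; what is measured is the change of medium, not the error of the continuum model. Held against that rule, this pair's difference changes by 0.1 kcal/mol, within the rule's 0.7 kcal/mol; the ranking is the same both times: the trifluoroacetyl member lies lower in the gas phase and in the conductor-like model of acetonitrile.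

How often such an estimate holds was counted on some computed cases of the class; for further cases it may hold less often.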